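The reacting atoms of `C[C:3](=[O:6])[CH:1]=[C:5]=[O:10]` are the acetyl oxygen O6, which stands on the methyl-bearing carbonyl carbon C3, and the central ketene carbon C5, which carries O10; in `FC(F)(F)[C:8]#[CH:2]` the alkyne end C2 bears a hydrogen and the alkyne carbon C8 bears the trifluoromethyl group. The whole step, as drawn, is `C[C:3](=[O:6])[CH:1]=[C:5]=[O:10].FC(F)(F)[C:8]#[CH:2]>>C[c:3]1[o:6][cH:2][c:8](C(F)(F)F)[c:5](=[O:10])[cH:1]1`. The step drawn here, read from left to right, is a [4+2] cycloaddition of an alpha-oxoketene with an alkyne to a 4H-pyran-4-one. On the left stand two separate molecules, the alpha-oxoketene and the alkyne; on the right stands one, `C[c:3]1[cH:1][c:5](=[O:10])[c:8](C(F)(F)F)[cH:2][o:6]1`. That molecule contains a six-membered ring with one ring oxygen. Two bonds form. The new bond O6-C2 joins the acetyl oxygen to the hydrogen-bearing end of the alkyne, and the new bond C5-C8 joins the ketene carbon to the alkyne carbon that holds the trifluoromethyl group. No drawn connection between two atoms breaks; what goes is multiple bonding. O6-C3, the carbonyl double bond of the acetyl group, drops to a single bond. C1-C5, the carbon-carbon double bond of the ketene, drops to a single bond, and C3-C1 rises to a double bond. The alkyne triple bond C2-C8 becomes a double bond of the ring. In this class two molecules become one; for both reaction energies the reactant side's energy is taken off the product side's: a difference between the separate, relaxed molecules of the two sides; everything here is at B3LYP-D3(BJ)/def2-SVP in the gas phase, the geometries and harmonic frequencies too; each species counts as an ideal gas at 1 atm, 298.15 K. The electronic reaction energy of this step, -68.6 kcal/mol, becomes -49.2 kcal/mol in free energy: the correction amounts to +19.4 kcal/mol. Two molecules end as one, so free motion has turned into vibration: the entropy term alone comes to +15.2 kcal/mol; the remaining +4.2 kcal/mol of the correction comes from zero-point energy and thermal enthalpy. Over 22,021 computed steps of every class in which two molecules become one (up to 28 non-hydrogen atoms), the median of the corrections is +18.1 kcal/mol and four in five fall between +16.1 kcal/mol and +19.7 kcal/mol; so a step of no known class is estimated by its electronic reaction energy plus 18.1 kcal/mol, with 2.0 kcal/mol as the margin. That count is mostly of cycloadditions, though, and a whole class of any kind can lie outside its margin, often at about 15 kcal/mol. The 277 steps counted for this class have their median correction at +18.8 kcal/mol, and four in five of the corrections lie between +17.5 kcal/mol and +20.1 kcal/mol; this step's own correction lies inside that range. The class's rule gives a further step's reaction energy in free energy as its electronic reaction energy plus 18.8 kcal/mol, give or take 1.3 kcal/mol (how far that range reaches from its median); such a margin covers the correction alone and says nothing of how accurate either reaction energy is. Worked on this step, the rule by the count of molecules gives -50.5 kcal/mol; computed: -49.2 kcal/mol; 1.3 kcal/mol apart, inside the count's margin of 2.0 kcal/mol. With the class known, -68.6 kcal/mol plus 18.8 kcal/mol comes to -49.8 kcal/mol, which leaves 0.6 kcal/mol to the computed -49.2 kcal/mol, inside the class's margin of 1.3 kcal/mol; the nearer estimate is the class's.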